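Which bonds have to be made and broken between the labelled atoms of `CN(C)C(=O)[CH:9]=[N+:3]=[N-:4].c1coc([C:7]#[CH:2])n1>>CN(C)C(=O)[C@@H:9]1[N:3]=[N:4][C:7](c2ncco2)=[CH:2]1`? As drawn, from left to right, this step is a 1,3-dipolar cycloaddition of a diazo compound to an alkyne.

Two bonds form, C9-C2 and N4-C7. As drawn, no bond breaks: every pair of atoms bonded on the left-hand side stays bonded on the right-hand side. C9-N3, a double bond in the diazo compound, drops to a single bond. C2-C7, a triple bond in the alkyne, drops to a double bond.

The left-hand side has two molecules. In the diazo compound `CN(C)C(=O)[CH:9]=[N+:3]=[N-:4]`, the diazo unit runs from C9 through N3 to N4, with a formal positive charge on N3 and a formal negative charge on N4. The dimethylamide group sits on C9. The alkyne `[CH:2]#[C:7]c1ncco1` is terminal, with its hydrogen on C2. An oxazole ring sits on C7, attached through the ring carbon that lies between the ring nitrogen and the ring oxygen.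

The right-hand side has one molecule, `CN(C)C(=O)[C@H:9]1[CH:2]=[C:7](c2ncco2)[N:4]=[N:3]1`, and it carries no formal charges. The new bonds close a ring of five atoms, in the sequence C9, C2, C7, N4, N3. The carbon bearing the dimethylamide group is joined to the hydrogen-bearing alkyne carbon, and the terminal diazo nitrogen is joined to the carbon bearing the oxazole ring. C9 is a stereocentre in the product, drawn as a single configuration.

Geometries, harmonic frequencies and energies are all computed at B3LYP-D3(BJ)/def2-SVP in the gas phase; the class is one in which two molecules become one; a reaction energy here is the product side's energy less the reactant side's, taken between the separate, relaxed molecules of the two sides. This step's reaction energy: -51.3 kcal/mol in electronic energy, -46.9 kcal/mol with zero-point energy; the correction is +4.4 kcal/mol. The correction is a change in zero-point energy, the energy that every vibration keeps even at absolute zero: two molecules end as one, so free motion has turned into further vibrations, and the product side holds more zero-point energy. Whatever the class, over 22,029 computed steps in which two molecules become one, the largest with 28 non-hydrogen atoms, the median correction is +4.5 kcal/mol, four in five from +3.4 kcal/mol to +5.6 kcal/mol; for a similar step of a class not counted here: add 4.5 kcal/mol to its electronic reaction energy; margin 1.1 kcal/mol. That count is mostly of cycloadditions, though, and a whole class of any kind can lie outside its margin. Narrowed to this class (479 counted steps) the median correction is +4.5 kcal/mol and four in five fall between +3.7 kcal/mol and +5.4 kcal/mol; this step lies inside that range. The class's rule gives a further step's reaction energy with zero-point energy as its electronic reaction energy plus 4.5 kcal/mol, give or take 0.9 kcal/mol, as far as that range reaches from the median; the margins told here describe the correction's spread, not the reaction energy's accuracy. On this step the coarser rule gives -46.8 kcal/mol against -46.9 kcal/mol computed: 0.1 kcal/mol apart, inside the coarser rule's margin of 1.1 kcal/mol. The class's rule on this step: -51.3 kcal/mol plus 4.5 kcal/mol gives -46.8 kcal/mol, 0.1 kcal/mol from the computed -46.9 kcal/mol, inside the class's margin of 0.9 kcal/mol; of the two rules neither lands nearer.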